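What can be read off the drawing before anything else? `O=C1CC[N+:7](=[CH2:2])[N-:5]1.O=[N+]([O-])[CH:4]=[CH2:1]>>O=C1CC[N:7]2[CH2:2][CH2:1][C@@H:4]([N+](=O)[O-])[N:5]12` In the first partner, C2 is a methylene end doubly bonded to N7, which carries the formal plus charge. N7 is bonded to N5, which carries the formal minus charge and stands next to the carbonyl group of a five-membered ring. In the second partner, C4 bears the nitro group and C1 is the bare methylene end of the double bond. In the product C2-C1 and N5-C4 are new bonds, C2-N7 drops to a single bond and C1-C4 drops to a single bond.

The step drawn here, read from left to right, is a 1,3-dipolar cycloaddition of an azomethine imine to an alkene.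

From the structures one would expect a favourable electronic match. The forecaster reasoned that the nitro group would pull the vacant orbital of the alkene low and that the dipole would offer a high-lying occupied orbital. It reasoned that the amide character of N5 should slightly temper its nucleophilicity. The forecaster reasoned that two double bonds would give way to two new single bonds and that the charge separation of the dipole would be quenched. It expected the lost conjugation between the nitro group and the alkene to offset part of that gain.

Before any figure can mean anything, its terms have to be fixed. Here the level is ωB97M-V/def2-TZVP//B3LYP-D3(BJ)/def2-SVP in the gas phase, energies are told in electronic energy and a barrier is measured from the separated molecules, save where something else is named. The transition state computed for this step is the exo one; the endo one lies lower in energy. How high, then, is the saddle point? The calculation gives a barrier that comes to 5.6 kcal/mol in electronic energy above the separated molecules at ωB97M-V/def2-TZVP//B3LYP-D3(BJ)/def2-SVP in the gas phase. The blind forecast of 9.0 kcal/mol for the barrier in electronic energy above the separated molecules at ωB97M-V/def2-TZVP//B3LYP-D3(BJ)/def2-SVP in the gas phase was 3.4 kcal/mol too high.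

Does one saddle point have only one height? Zero-point energy is the vibrational energy that a molecule keeps even at absolute zero. Next on the ladder comes a barrier that comes to 7.3 kcal/mol in electronic energy with zero-point energy above the separated molecules at ωB97M-V/def2-TZVP//B3LYP-D3(BJ)/def2-SVP in the gas phase. One rung on stands a barrier that comes to 6.6 kcal/mol in enthalpy above the separated molecules at ωB97M-V/def2-TZVP//B3LYP-D3(BJ)/def2-SVP in the gas phase. Then there is a barrier that comes to 20.8 kcal/mol in free energy (harmonic, 1 atm) above the separated molecules at ωB97M-V/def2-TZVP//B3LYP-D3(BJ)/def2-SVP in the gas phase.

What do the low modes do? Their separate treatment brings a barrier that comes to 20.9 kcal/mol in free energy (low modes after Grimme, 1 atm) above the separated molecules at ωB97M-V/def2-TZVP//B3LYP-D3(BJ)/def2-SVP in the gas phase. And the standard state? The other choice brings a barrier that comes to 18.9 kcal/mol in free energy (harmonic, 1 M) above the separated molecules at ωB97M-V/def2-TZVP//B3LYP-D3(BJ)/def2-SVP in the gas phase, and with the low modes treated apart it brings a barrier that comes to 19.0 kcal/mol in free energy (low modes after Grimme, 1 M) above the separated molecules at ωB97M-V/def2-TZVP//B3LYP-D3(BJ)/def2-SVP in the gas phase.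

All of these count from the separated molecules. Do the partners have to start apart? They can also start from the complex that they form. That zero carries a barrier that comes to 16.4 kcal/mol in electronic energy above the complex of the two partners at ωB97M-V/def2-TZVP//B3LYP-D3(BJ)/def2-SVP in the gas phase. The same zero carries a barrier that comes to 19.1 kcal/mol in free energy (harmonic, 1 M) above the complex of the two partners at ωB97M-V/def2-TZVP//B3LYP-D3(BJ)/def2-SVP in the gas phase. Counted from the complex of the two partners the barrier in electronic energy at B3LYP-D3(BJ)/def2-SVP in the gas phase is 13.1 kcal/mol higher than counted from the separated molecules. The depth of the complex is no sharp number here: in a double-zeta basis close partners borrow each other's basis functions, and that lowers both the complex and the transition state by a few kcal/mol against the separated molecules.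

Where does the step lead?

The computed step has a -48.7 kcal/mol reaction energy in electronic energy between the separate, relaxed molecules of the two sides at ωB97M-V/def2-TZVP//B3LYP-D3(BJ)/def2-SVP in the gas phase. The blind forecast of -36.0 kcal/mol for the reaction energy in electronic energy between the separate, relaxed molecules of the two sides at ωB97M-V/def2-TZVP//B3LYP-D3(BJ)/def2-SVP in the gas phase was 12.7 kcal/mol too high.

The step also shows a -35.6 kcal/mol reaction energy in electronic energy between the minima at the two ends of the path at ωB97M-V/def2-TZVP//B3LYP-D3(BJ)/def2-SVP in the gas phase.

The step shows a -30.8 kcal/mol reaction energy in electronic energy between the minima at the two ends of the path at B3LYP-D3(BJ)/def2-SVP in the gas phase.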